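Start with the drawing, `CS[C:1]([O:6][C@H:4](CC=O)[CH2:3]C)=[S:7]>>C/[CH:3]=[CH:4]\CC=O.CS[C:1](=[O:6])[SH:7]`, where the thiocarbonyl carbon C1, carrying a methylthio group and the double-bonded S7, sits on O6, and O6 sits on C4. The step drawn here, read from left to right, is a Chugaev elimination.

Notes on the left side: the reactant `C[CH2:3][C@@H:4](CC=O)[O:6][C:1](=[S:7])SC` is one molecule. C4 also carries one hydrogen and a two-carbon chain ending in an aldehyde. Its neighbour C3 is a methylene carbon with a methyl group attached, and one of its two hydrogens is named H3.

The right side has two separate molecules. The first, `C/[CH:3]=[CH:4]\CC=O`, is an unsaturated aldehyde with the methyl group on C3 and the aldehyde chain on C4, the two drawn cis across the new double bond. The second, `CS[C:1](=[O:6])[SH:7]`, is a methyl dithiocarbonate in which O6 is double-bonded to C1 and S7 carries the former H3.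

New on the product side: H3-S7 forms. Gone from the reactant: H3-C3 breaks, and C4-O6 breaks. C3-C4 rises to a double bond, O6-C1 rises to a double bond, and C1-S7 drops to a single bond. H3 passes from C3 to S7, and at the transition state the reacting atoms form a ring of six atoms.

The energies are electronic, in the gas phase; each reaction energy is taken between the separate, relaxed molecules of the two sides; one set of geometries, optimised at B3LYP-D3(BJ)/def2-SVP, serves both levels. The reaction energy of this step is 10.5 kcal/mol at B3LYP/def2-SVP, 17.3 kcal/mol at B3LYP-D3(BJ)/def2-SVP, a shift of +6.8 kcal/mol. Over 224 counted steps of this class, the shift has a median of +7.8 kcal/mol, eight of ten from +5.5 kcal/mol to +10.0 kcal/mol; among those counted, this step lies inside that span. As to a further step of the class, add 7.8 kcal/mol to the value at B3LYP/def2-SVP, and the result estimates that step's reaction energy at B3LYP-D3(BJ)/def2-SVP; 2.3 kcal/mol is the margin (how far that span reaches from its median); the margin tells how well the one level can stand in for the other in this class, not how accurate either is. Worked on this step, 10.5 kcal/mol plus 7.8 kcal/mol makes 18.3 kcal/mol; the calculation at B3LYP-D3(BJ)/def2-SVP has 17.3 kcal/mol; the difference, 1.0 kcal/mol, is inside the margin; taken over unchanged, the value at B3LYP/def2-SVP would lie 6.8 kcal/mol from the one at B3LYP-D3(BJ)/def2-SVP.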